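`C[C:9](C[O:3][CH:4](C)[OH:2])=[CH2:6]`

Notes to self, bond bookkeeping to start. C6-H2 forms and C9-O3 forms; H2-O2 breaks and O3-C4 breaks. On top of that, C4-O2 rises to a double bond and C9-C6 drops to a single bond. The whole step is `C[C:9](C[O:3][CH:4](C)[OH:2])=[CH2:6]>>C[CH:4]=[O:2].C[C:9]1([CH3:6])C[O:3]1`.

Reading the starting material `C[C:9](C[O:3][CH:4](C)[OH:2])=[CH2:6]`: C4 carries a methyl group, the hydroxyl oxygen O2 with its hydrogen H2, and the ether oxygen O3. O3 is linked through a methylene group to C9, and C9 holds a methyl group and the double bond to the terminal methylene C6. H2 goes from O2 to C6, which turns C6 into a methyl group. C9 takes O3 in exchange. C9 and O3 were already joined through the methylene carbon, so a three-membered ring closes in the product `C[C:9]1([CH3:6])C[O:3]1`. C4, cut off from O3 and left with O2 alone, leaves as the aldehyde `C[CH:4]=[O:2]`.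

At the saddle point the reacting atoms H2, O2, C4, O3, C9 and C6 form a ring of six atoms. The saddle point and the minima on both sides of it were optimised at B3LYP-D3(BJ)/def2-SVP in the gas phase; every other level is a single point on those geometries.

What I want to keep for later: how high is the barrier of this step, and how does the number differ when the level is changed? Convention for everything below: energies are given in electronic energy at B3LYP-D3(BJ)/def2-SVP in the gas phase, unless something else is named, and a barrier is counted from the minimum at the reactant end of the path.

Shifts before absolute values, taking the levels in the order of their names. Leaving out the dispersion term comes up as the opening change: in electronic energy in the gas phase, the change from B3LYP-D3(BJ)/def2-SVP to B3LYP/def2-SVP//B3LYP-D3(BJ)/def2-SVP moves the barrier, counted from the minimum at the reactant end of the path, by 0.3 kcal/mol, which counts as about the same. Next is the other functional with the triple-zeta basis set: in electronic energy in the gas phase, the change from B3LYP-D3(BJ)/def2-SVP to M06-2X/def2-TZVP//B3LYP-D3(BJ)/def2-SVP raises the barrier, counted from the minimum at the reactant end of the path, by 11.9 kcal/mol. The remaining level uses that same basis set: in electronic energy in the gas phase, the change from B3LYP-D3(BJ)/def2-SVP to ωB97M-V/def2-TZVP//B3LYP-D3(BJ)/def2-SVP raises the barrier, counted from the minimum at the reactant end of the path, by 6.9 kcal/mol.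

Now the barriers themselves, same order. As the reference value, the geometry's own level has a 54.0 kcal/mol barrier in electronic energy above the minimum at the reactant end of the path at B3LYP-D3(BJ)/def2-SVP in the gas phase. The single point next in line yields a 54.3 kcal/mol barrier in electronic energy above the minimum at the reactant end of the path at B3LYP/def2-SVP//B3LYP-D3(BJ)/def2-SVP in the gas phase. Then comes a 65.8 kcal/mol barrier in electronic energy above the minimum at the reactant end of the path at M06-2X/def2-TZVP//B3LYP-D3(BJ)/def2-SVP in the gas phase. The list of barriers closes with a 60.9 kcal/mol barrier in electronic energy above the minimum at the reactant end of the path at ωB97M-V/def2-TZVP//B3LYP-D3(BJ)/def2-SVP in the gas phase.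

What does the step cost from end to end? For the optimisation level the calculation finds a reaction energy in electronic energy between the minima at the two ends of the path at B3LYP-D3(BJ)/def2-SVP in the gas phase that comes to 12.3 kcal/mol. The next entry is a reaction energy in electronic energy between the minima at the two ends of the path at B3LYP/def2-SVP//B3LYP-D3(BJ)/def2-SVP in the gas phase that comes to 10.8 kcal/mol. After it I note a reaction energy in electronic energy between the minima at the two ends of the path at M06-2X/def2-TZVP//B3LYP-D3(BJ)/def2-SVP in the gas phase that comes to 13.9 kcal/mol. The final entry is a reaction energy in electronic energy between the minima at the two ends of the path at ωB97M-V/def2-TZVP//B3LYP-D3(BJ)/def2-SVP in the gas phase that comes to 12.7 kcal/mol.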